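On the left of the arrow, an acetyl group sits on one end of a chain of three nitrogens and methyl groups sit on the other two, while an ethyl group and a methyl group flank the triple bond of the second molecule: `CC(=O)[N-:8]/[N+:9](C)=[N:1]/C.CC[C:4]#[C:5]C>>CC[C:4]1=[C:5](C)[N:8](C(C)=O)[N:9](C)[N:1]1C`. The step drawn here, read from left to right, is a 1,3-dipolar cycloaddition of an azimine to an alkyne.

The first molecule, the azimine, is `C/[N:1]=[N+:9](\C)[N-:8]C(C)=O`. Its three nitrogens are N8, N9 and N1, in that order along the chain. N8 is the end that holds the acetyl group, joined through the carbonyl carbon, and it is drawn with the formal negative charge. N9, in the middle, holds a methyl group and the formal positive charge. N1, at the other end, holds a methyl group and is drawn with a double bond to N9, and a single bond joins N8 to N9. The second molecule, the alkyne, is `C[C:5]#[C:4]CC`, an open chain with its triple bond between C4 and C5. C4 holds the ethyl group, C5 holds the methyl group, and neither carbon holds a hydrogen.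

Each molecule has two different ends, and the drawing pairs N1 with C4 and N8 with C5. Two new bonds form in this step: N1-C4 and N8-C5. N1-N9 drops to a single bond. C4-C5 drops to a double bond. Nothing is lost, and the product `CC[C:4]1=[C:5](C)[N:8](C(C)=O)[N:9](C)[N:1]1C` holds every atom of both molecules. What is new in it is a neutral five-membered ring of three nitrogens and two carbons: N1 now bears its methyl group and C4, N8 bears its acetyl group and C5, and N9 keeps its methyl group with the formal charges gone.

B3LYP-D3(BJ)/def2-SVP for energies, geometries and harmonic frequencies alike, ideal gases at 298.15 K and 1 atm each; in this class two molecules meet at the saddle point, and barriers count from the separated molecules. A Gibbs free energy of activation adds to the electronic barrier the changes in zero-point energy, thermal enthalpy and, times minus the temperature, entropy. In electronic energy 6.4 kcal/mol, in free energy 22.5 kcal/mol: this reaction's correction comes to +16.1 kcal/mol. By itself the entropy term is +15.5 kcal/mol: two molecules that moved freely are one unit at the saddle point, and that motion is now vibration. Four in five of 338 counted reactions of the class show a correction from +12.1 kcal/mol to +14.7 kcal/mol, median +13.7 kcal/mol; here it lies over that range. For a further reaction of the class: its electronic barrier plus 13.7 kcal/mol, margin 1.6 kcal/mol: enough in at least four of five counted reactions. 6.4 kcal/mol plus 13.7 kcal/mol makes 20.1 kcal/mol; computed: 22.5 kcal/mol; the gap, 2.4 kcal/mol, lies outside the margin.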